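Notes to self on the hydrogen shift in `C[CH:7](O)[N:3]=[C:5]=[O:2]`. Start with what sits where. C7 is a tetrahedral carbon carrying four different things: a methyl group, a hydroxyl group, the hydrogen H7, and the nitrogen N3. N3 is the inner end of an isocyanate group, so the chain runs C7, N3, C5, O2, with O2 as the terminal oxygen. The product is `C[C:7](O)=[N+:3]=[C-:5][OH:2]`: the former H7 now sits on O2, N3 is drawn with a formal positive charge and C5 with a formal negative charge, and the methyl and hydroxyl groups are still on C7.

Bond bookkeeping from the drawings. C7-H7 breaks. O2-H7 forms. C5-O2 drops to a single bond. C7-N3 rises to a double bond. The atoms C7, N3, C5, O2 and H7 make a ring of five at the transition state.

Now the blind view from the structures alone. The forecaster reasoned that the ring for the shift is awkward, since the nitrogen-carbon-oxygen unit should resist bending. The forecaster also thought that the charge-separated product would be costly to reach, so the barrier was expected to be high. From that costly product the forecaster inferred that the transition state should come late, with the hydrogen close to O2. On the sequence, the forecaster argued that H7 starts distant from O2, so the bond to C7 would have to stretch before the oxygen could begin to bind. No intermediate was expected, so the path should run through one transition region.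

Conventions before any values. On energies: unless something else is named, an energy here is an electronic energy at B3LYP-D3(BJ)/def2-SVP in the gas phase, and a barrier is counted from the minimum at the reactant end of the path. On bonding: by bond order is meant the Wiberg bond order in the IAO basis.

Walking the path from the reactant end, the thing to watch is H7 between its two partners, C7 and O2. In the middle of the transfer, at 50% of the stretch of the path in which the bonds change the electronic energy at B3LYP-D3(BJ)/def2-SVP in the gas phase is 79.8 kcal/mol above the minimum at the reactant end of the path, with O2-H7 at 1.37 Å (bond order 0.39), C7-H7 at 1.55 Å (0.44). Where is the saddle point relative to this? In the computed path the transition state lies at 53% of the stretch of the path in which the bonds change. As to its position, the blind forecast that the transition state would be late does not hold: judged by how far the bond changes have come, the transition state is central.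

Next question: which of the two bonds to H7 moves on the path, and when? C7-H7 reaches half of its change at 48% of the stretch of the path in which the bonds change, and O2-H7 reaches half of its change at 51% of that stretch. On the sequence of the two, the blind forecast that C7-H7 would change before O2-H7 along the path does not hold: along the path C7-H7 and O2-H7 change together. The forecast that the path would run in one stage holds: along the path the bonds change in one stage.

How high is the top? The calculation gives a barrier of 80.1 kcal/mol in electronic energy above the minimum at the reactant end of the path at B3LYP-D3(BJ)/def2-SVP in the gas phase. On the same geometry the second method yields a barrier of 85.1 kcal/mol in electronic energy above the minimum at the reactant end of the path at ωB97M-V/def2-TZVP//B3LYP-D3(BJ)/def2-SVP in the gas phase. For the height, the blind forecast of 60.0 kcal/mol for the barrier in electronic energy above the minimum at the reactant end of the path at B3LYP-D3(BJ)/def2-SVP in the gas phase lies 20.1 kcal/mol under the calculated value.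

Last, look at the product end of the stretch, where the former H7 belongs to O2 and the interesting thing is what energy remains. There, at 97% of the stretch of the path in which the bonds change the electronic energy at B3LYP-D3(BJ)/def2-SVP in the gas phase is 64.3 kcal/mol above the minimum at the reactant end of the path, with O2-H7 at 1.00 Å (bond order 0.77), C7-H7 at 2.02 Å (0.07).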